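Faced with `C/[N:5]=[C:7](\C(F)(F)F)[O:8][c:9]1cccc(C2CC2)c1>>C[N:5]([C:7](C(F)(F)F)=[O:8])[c:9]1cccc(C2CC2)c1`, the forecaster reasoned that an aryl ring would have to migrate from O8 to N5. The step drawn here, read from left to right, is a Chapman rearrangement.

What can be read off the drawing before any calculation? C7 carries the trifluoromethyl group and stands between N5 and O8. N5 bears a methyl group, and O8 links C7 to the ring carbon C9, which has a cyclopropyl group meta to it. Going across the arrow, C9-N5 forms and C9-O8 breaks, while C7-N5 drops to a single bond and O8-C7 rises to a double bond.

What would such a step cost? The forecaster reasoned that N5 would have to attack C9 as the bond to O8 let go. It pictured C9 bound to both heteroatoms at once, in an arrangement of N5, C7, O8 and C9. A constrained attack on a ring carbon of this kind should be costly. The forecaster thought the trifluoromethyl group would lower the nucleophilicity of N5. It expected the meta cyclopropyl group to give C9 no real activation. The methyl group on N5 should help only slightly. The forecaster concluded that the step should be a thermally demanding rearrangement.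

What should the saddle point look like? The forecaster argued that the arrangement would force the forming and the breaking bond to be long and comparable. It expected the forming bond to be slightly the shorter of the two, given the stronger final amide. It reasoned that the step would be strongly exothermic, but that the constrained geometry would rule out an early structure. The forecaster concluded that the transition state should lie centrally along the path.

Now to the calculation, and the first thing to fix is what an energy refers to: unless the sentence names something else, read every energy as free energy (low modes after Grimme, 1 M) at ωB97M-V/def2-TZVP on geometries from B3LYP-D3(BJ)/def2-SVP in the gas phase and every barrier as measured from the minimum at the reactant end of the path. How do the two ends of the path compare? The calculation arrives at a reaction energy that comes to -15.8 kcal/mol between the minima at the two ends of the path, in free energy (low modes after Grimme, 1 M) at ωB97M-V/def2-TZVP//B3LYP-D3(BJ)/def2-SVP in the gas phase.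

Does the surrounding medium matter for the height of the step? The barrier, counted from the minimum at the reactant end of the path, moves by 0.8 kcal/mol on the way from the gas phase into the SMD (solvation model based on density) continuum model of acetonitrile, at B3LYP-D3(BJ)/def2-SVP, in electronic energy: the two values count as about the same. For the second continuum, the barrier, counted from the minimum at the reactant end of the path, moves by 0.8 kcal/mol on the way from the gas phase into the SMD (solvation model based on density) continuum model of toluene, at B3LYP-D3(BJ)/def2-SVP, in electronic energy: the two values count as about the same. And what does the choice of functional do? The barrier in free energy (low modes after Grimme, 1 M) above the minimum at the reactant end of the path in the gas phase, always with the saddle point and the minima on both sides as optimised at B3LYP-D3(BJ)/def2-SVP, comes to 43.5 kcal/mol at B3LYP-D3(BJ)/def2-SVP, 43.8 kcal/mol at B3LYP/6-31G(d), 42.7 kcal/mol at B3LYP-D3(BJ)/def2-TZVP, 48.7 kcal/mol at M06-2X/def2-TZVP and 45.2 kcal/mol at ωB97M-V/def2-TZVP. The blind forecast of 40.0 kcal/mol for the barrier in free energy (low modes after Grimme, 1 M) above the minimum at the reactant end of the path at ωB97M-V/def2-TZVP//B3LYP-D3(BJ)/def2-SVP in the gas phase came out 5.2 kcal/mol too low.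

Where do the atoms stand at the top of that climb? The new bond has two reference points, C9-N5 at 1.44 Å at the product end of the path and C9-N5 at 1.93 Å at the transition state. The forecast of 1.95 Å for C9-N5 came out 0.02 Å too long, which counts as a hit. For the breaking bond the optimised structures have C9-O8 at 1.39 Å at the reactant end of the path and C9-O8 at 1.81 Å at the transition state. The forecast of 1.97 Å for C9-O8 came out 0.16 Å too long. The guess that the forming bond would be slightly the shorter of the two does not hold: C9-N5 is the longer at the transition state.

Distances leave a question open, and a second measure is needed: by bond order is meant the Wiberg bond order in the IAO basis, by charge the IAO charge, at B3LYP-D3(BJ)/def2-SVP. The saddle point shows a C9-N5 bond order of 0.45 at the transition state and a C9-O8 bond order of 0.49. The two other bonds at C7 need checking too, and the same structure has an O8-C7 bond order of 1.32 beside a C7-N5 bond order of 1.58.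

Where does the charge sit? The oxygen has -0.31 e on O8 at the reactant end of the path and -0.39 e on O8 at the transition state. On the nitrogen the pair is -0.30 e on N5 at the reactant end of the path and -0.24 e on N5 at the transition state.

How far has each bond come? C9-N5 has covered 46% of the way to its product bond order, and C9-O8 has covered 49% of the way to its product bond order. C9-O8 and C9-N5 are about equally far along at the transition state. On average the two forming and breaking bonds stand at 47% of their change in bond order at the transition state, with a synchronicity of 0.97 at the transition state. Along the path the bonds change in one stage. As to where the saddle point lies along the path, the blind forecast that the transition state would be central holds: this is a central transition state.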